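For the step `CC(C)(N)[N:4]=[C:5]=O.C[CH3:8]>>CC(C)(N)[NH:4][C:5](=O)[CH2:8]C`, how far apart do the barriers from two kinds of calculation lie, where does the step stand in its class, and what is to be allowed for on a next step of that class? C8-C5 and N4-H8 must form, C8-H8 must break, and N4-C5 drops to a single bond. In this step a carbon-carbon bond forms, a hydrogen-nitrogen bond forms, a carbon-hydrogen bond breaks and a carbon-nitrogen double bond becomes a single bond; the steps of its class, steps that start from two molecules, taken from a public data set and computed anew, all share this pattern of bonds between the same elements. Membership goes by the changing bonds and by which of them share an atom, not by what else the molecules bear; the largest member has 10 non-hydrogen atoms.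

The molecule `CC(C)(N)[N:4]=[C:5]=O` is an isocyanate. N4 is double-bonded to C5, and C5 is double-bonded to an oxygen atom, with no hydrogen on either reacting atom. The one substituent on N4 is a carbon atom with four non-hydrogen neighbours: N4, the nitrogen of an amino group and the carbons of two methyl groups. The partner `C[CH3:8]` is ethane, whose two carbons are alike as drawn, as are its six hydrogens. Its reacting carbon C8 carries a methyl group and three hydrogens, one of them H8. No atom in either reactant carries a formal charge. At the saddle point the reacting atoms N4, C5, C8 and H8 form a ring of four atoms. The product `C[CH2:8][C:5](=O)[NH:4]C(C)(C)N` is an amide. C5 now bears C8, the methylene carbon of an ethyl group, and N4 now bears the former H8.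

Both barriers are electronic energies in the gas phase, counted from the separated molecules, on geometries from B3LYP-D3(BJ)/def2-SVP. Between B3LYP-D3(BJ)/def2-SVP and ωB97M-V/def2-TZVP this step's barrier moves by +1.3 kcal/mol: from 65.9 kcal/mol to 67.2 kcal/mol. Its class, 76 steps computed alike, has a median of +3.7 kcal/mol for that change, with eight of ten from +1.5 kcal/mol to +6.8 kcal/mol: this step lies under the lower end of that span. What to allow for on a next step of this class computed alike: 3.1 kcal/mol around the barrier at B3LYP-D3(BJ)/def2-SVP with the class's median added, as in eight of ten or more of these steps. Left as it stands, this step's 65.9 kcal/mol at B3LYP-D3(BJ)/def2-SVP lies 1.3 kcal/mol from its barrier at ωB97M-V/def2-TZVP; the sum with the median, 69.6 kcal/mol, is 2.4 kcal/mol off, within the allowance; here the barrier at B3LYP-D3(BJ)/def2-SVP taken as it is lies nearer than the sum; the allowance is the greater distance from the median to an end of the span, so a step past the end nearer the median may still lie within it. This step is itself among the 76 steps counted.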